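Which bonds have to be made and broken in `C/[CH:7]=[CH:4]/[N-:9][N+:5]#[C:2]c1ccc(Cl)cc1>>C[C@@H:7]1[CH:4]=[N:9][N:5]=[C:2]1c1ccc(Cl)cc1`?

The one bond to be made is C2-C7, and no bond has to be broken outright. Those two atoms are the ends of an open chain. The step drawn here, read from left to right, is a 1,5-electrocyclisation of an N-vinyl nitrile imine.

On the left, the backbone of the chain runs C7, C4, N9, N5, C2. C7 and C4 share a double bond, drawn trans, with a methyl group and a hydrogen on C7 and a hydrogen on C4. N9 bears the negative formal charge and N5 the positive one. N5 is triply bonded to C2, which carries a para-chlorophenyl group.

On the right stands a five-membered ring with two neighbouring nitrogens, and this molecule carries no formal charges. In the ring, C2-N5 is a double bond, C4-C7 drops to a single bond and N9-C4 rises to a double bond. C2 has three partners here: N5, C7 and a carbon of the para-chlorophenyl group. C7 has four single bonds and is drawn as a stereocentre of defined configuration.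

Reaction energies are differences between the reactant and the product, each at its lowest located minimum; all energies are electronic energies in the gas phase; one set of geometries, optimised at B3LYP-D3(BJ)/def2-SVP, serves both levels. The reaction energy of this step is -33.0 kcal/mol at B3LYP/def2-SVP, -36.7 kcal/mol at B3LYP-D3(BJ)/def2-SVP; the shift is -3.7 kcal/mol. Over 153 counted steps of this class, the shift has a median of -1.8 kcal/mol, eight of ten from -2.5 kcal/mol to -0.8 kcal/mol; among those counted, this step lies under that span. For a further step of this class, take 1.8 kcal/mol off the value at B3LYP/def2-SVP, and the result estimates that step's reaction energy at B3LYP-D3(BJ)/def2-SVP, with a margin of 1.0 kcal/mol (how far that span reaches from its median); such a margin covers the move from one level to the other and says nothing of the error left at the second; the margin, 1.0 kcal/mol, is more than half of the median's 1.8 kcal/mol: the rule tells which way the reaction energy shifts rather than by how much. Applied to this step, the rule turns -33.0 kcal/mol into -34.8 kcal/mol (less 1.8 kcal/mol); at B3LYP-D3(BJ)/def2-SVP the calculation gives -36.7 kcal/mol; the two values lie 1.9 kcal/mol apart, outside the margin; if the 1.8 kcal/mol is left out, the gap comes to 3.7 kcal/mol. With the geometries unchanged, a better level, ωB97M-V/def2-TZVP, gives this step a reaction energy of -49.8 kcal/mol.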